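In `COc1cccc(S[C:1]([O:4][CH2:6][CH:5]=[CH2:7])=[S:3])c1>>COc1cccc(S[C:1](=[O:4])[S:3][CH2:7][CH:5]=[CH2:6])c1`, C1 of the reactant bears three groups as drawn: S3, joined to it by a double bond; O4, which carries an allyl chain; and a second, unlabelled sulfur atom that links C1 to a benzene ring. This ring has a methoxy group meta to that sulfur atom. The allyl chain runs from O4 to the methylene carbon C6, then to C5, which bears one hydrogen, and ends at the terminal methylene carbon C7. None of these three carbon atoms carries a substituent. S3 and C7 are the two ends of a chain of six atoms: S3, C1, O4, C6, C5, C7. In the single step drawn, S3-C7 forms as a new bond and O4-C6 breaks in the same step; the six atoms make up a ring at the saddle point, and that ring has the shape of a boat. C1-O4 rises to a double bond and S3-C1 drops to a single bond. In the allyl part, C6-C5 rises to a double bond and C5-C7 drops to a single bond. The product is an isomer of the reactant, with a carbonyl group at C1 between two sulfur atoms and the allyl chain on S3, where C6 is now the terminal methylene carbon. For this reaction's class there is a card (the numbers of one class's reactions, counted together), made from 33 reactions that we computed ourselves; as drawn, each is a [3,3] rearrangement of an O-allylic thiono compound to the S-allylic thiolo compound, drawn as one step; they all start from an O-allyl xanthate whose allyl part bears no group; where a reaction has more than one path, the card counts the one that passes through a boat-shaped saddle point. At ωB97M-V/def2-TZVP//B3LYP-D3(BJ)/def2-SVP in the gas phase, all energies are electronic; a barrier counts from the minimum at the reactant end of the path. The barriers on the card centre on a median of 30.0 kcal/mol and, for eight of ten, stay between 27.8 kcal/mol and 31.2 kcal/mol. Estimating each member by the median of all the others gives a mean absolute error of 1.2 kcal/mol, and 85% of the members come out within two kcal/mol. Without this reaction in the count the card's median, its estimate, is 29.7 kcal/mol. The calculation on this reaction itself puts the barrier at 30.2 kcal/mol. Held against the range that eight in ten of the card's barriers fill, this barrier lies inside it. By 0.5 kcal/mol the estimate is too low: a miss smaller than the card's mean error, 1.2 kcal/mol. At the saddle point, S3-C7 spans 2.58 Å to 2.69 Å over the card's middle eight tenths, is estimated at 2.61 Å and calculated at 2.59 Å; O4-C6 spans 1.90 Å to 1.93 Å over the card's middle eight tenths, is estimated at 1.91 Å and calculated at 1.90 Å.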